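How far does the barrier of this step move between two levels of theory, and what do I allow for on a next step of its kind?

Start with what sits on the reacting atoms in the drawing: `F[C@@:5]1(CC2CCCC2)[N:2]=[N:9]1>>F[C:5]CC1CCCC1.[N:2]#[N:9]`. C5 carries a fluorine atom and a methylene group, and that methylene group joins C5 to a cyclopentyl ring, one carbon away. As drawn, from left to right, this step is a loss of dinitrogen from a diazirine to a carbene.

In the reactant `F[C:5]1(CC2CCCC2)[N:2]=[N:9]1`, C5, N2 and N9 make up a three-membered ring, with a double bond between N2 and N9. C5 is the one carbon of that ring and has four neighbours: the fluorine, the methylene carbon, N2 and N9. It bears no hydrogen, and each nitrogen has C5 and the other nitrogen as its neighbours. In this step two bonds break, C5-N2 and C5-N9, and the one molecule becomes two. N2 and N9 depart as `N#N`, now joined by a triple bond. In `F[C:5]CC1CCCC1`, C5 is a divalent carbon, bearing just the fluorine and the methylene group.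

On geometries from B3LYP-D3(BJ)/def2-SVP throughout: electronic energies in the gas phase, with barriers from the reactant at its lowest located minimum. 36.0 kcal/mol at B3LYP-D3(BJ)/def2-SVP, 37.3 kcal/mol at ωB97M-V/def2-TZVP: this step's barrier moves by +1.3 kcal/mol between the two. The class's own record, 57 steps computed alike: a median move of +1.5 kcal/mol, eight of ten from -0.2 kcal/mol to +2.7 kcal/mol: this step lies inside that span. Here the allowance outweighs the class's median move, +1.5 kcal/mol; take the barrier at B3LYP-D3(BJ)/def2-SVP of a next step computed alike and add the median of its class; the barrier at ωB97M-V/def2-TZVP should lie within 1.7 kcal/mol of that: the sum lay that near in eight of ten or more of the steps counted. With nothing added this step's barriers at B3LYP-D3(BJ)/def2-SVP and at ωB97M-V/def2-TZVP lie 1.3 kcal/mol apart; once the median is added the distance is 0.2 kcal/mol (the sum: 37.5 kcal/mol): within the allowance. This step is not among the 57 steps counted.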